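The moving part in this set is an aryl ring held to a heteroaromatic core by a single bond. The step, each time, is the passage of two linked aromatic rings through a common plane. Case A is `c1c(Cl)c[cH:2][c:7](-[c:4]2[n:1]c(n[n:3]2-c2c(cc(cc2)Cl)Cl)CCCCCC)[c:5]1[Cl:6]`, a triazole ring with a hexyl chain on the carbon bonded to N1, and the ring that turns on C7-C4 is a dichlorophenyl group. The source of both geometries and energies is the neural network potential OrbMol v2. Of the four atoms beside the axis of case A, N3 bears an aryl ring, N1 is bare, C5 bears a chlorine and C2 bears a hydrogen. The aryl ring on N3 is another dichlorophenyl group, and a further chlorine sits para to C7 on the turning ring. In the flat form of case A C5 lines up with N1, and C2 with N3.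

Case B is `c1c(Cl)c[cH:12][c:9]([c:10]1Cl)-[c:8]1[n:11]c(c(C#N)c[c:14]1-[c:13]1ccc(cc1)Cl)Sc1ccc(cc1)F`, a pyridine ring with a cyano group and a fluorophenylthio group on its remaining positions, and the ring on C8-C9 is again a dichlorophenyl group. Of the four atoms beside the axis of case B, C14 bears an aryl ring, N11 is bare, C10 bears a chlorine and C12 bears a hydrogen. The aryl ring on C14 is a chlorophenyl group, bonded through C13. In the flat form of case B C14 lines up with C12, and N11 with C10. C14-C13 of case B turns as well on the way.

Case C is `c1c(cc[c:19](c1)-[n:23]1cn[c:16]([c:18]1-[c:21]1[c:20](ccc([c:22]1F)F)[F:17])Cl)OC(F)(F)F`, an imidazole ring joined through C18 to a trifluorophenyl group at C21. Around C21-C18 of case C, C22 bears a fluorine, C20 bears a fluorine, N23 bears an aryl ring and C16 bears a chlorine. The aryl ring on N23 carries a trifluoromethoxy group para to C19, and another fluorine of the turning ring sits beside C22. In the flat form of case C C20 lines up with N23, and C22 with C16. N23-C19 of case C turns as well on the way.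

Only in case C does every atom beside the axis carry a substituent; cases A and B each keep a bare ring nitrogen and a ring hydrogen there. How, then, do the barriers to this turn rank across the set? The zero is the first minimum, in gas-phase electronic energy. The calculation yields a 7.2 kcal/mol barrier for case A and a saddle point 13.0 kcal/mol above the start for case B. The same treatment finds a saddle point 21.5 kcal/mol above the start for case C. One starting conformer of each molecule was followed. Set side by side, the values give one sequence. From the lowest barrier to the highest the order is case A, case B, case C.

The path of each turn can be followed through its angles and through one contact at the top. The twist about C7-C4 of case A goes from about 65° at the start to 4° in the transition structure and to about 55° at the end. At the transition state, where C5 of case A meets N1, Cl6···N1 is down to 2.89 Å. The end minus the start of case A comes to 0.0 kcal/mol, and the two count as level. The angle between the two ring planes of case B goes from about 65° at the start to 1° at the saddle point and to about 55° at the end. At the transition state, where C14 of case B meets C12, C13···H12 is down to 2.13 Å. End minus start of case B comes to 0.2 kcal/mol, and the two count as level. The potential approximates ωB97M-V/def2-TZVPD. At the saddle point the twist about C21-C18 of case C comes to 6°; it is about 60° at the start and about 60° at the end. At the saddle point, where C20 of case C meets N23, F17···C19 is down to 2.46 Å. End minus start of case C is 0.1 kcal/mol, too little to call one the lower. Each molecule has one located transition state here, and others may exist. The cores are a triazole, a pyridine and an imidazole, each with its own set of groups. These are different molecules, so a gap in barrier need not come from the axis alone.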